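The reactant end of the path holds the two molecules on the left of `C[C:5](C)=[O+:4][O-:8].Clc1cccc(CC[SH:1])c1>>C[C:5](C)([O:4][OH:8])[S:1]CCc1cccc(Cl)c1`. The step drawn here, read from left to right, is an addition of the S-H bond of a single thiol molecule across a carbonyl oxide, computed in the gas phase.

On the left, C5 carries two methyl groups and is doubly bonded to O4, which bears the formal positive charge. O4 is bonded to the terminal atom O8, which bears the formal negative charge. In the other molecule, S1 holds H1 and a two-carbon chain that ends in a benzene ring with a chlorine atom. On the right stands one molecule, in which C5 has four single bonds: to the two methyl groups, to S1 and to O4. O4 is bonded to O8, and O8 now holds the former H1. So C5-S1 forms, O8-H1 forms and S1-H1 breaks, while C5-O4 drops to a single bond. The new bond at S1 ends on C5, and S1 gives up H1 to O8.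

What stays open can be put as questions. Where along the path does the transition state lie, and how high is it? Do the two bonds at H1 change together, or one after the other?

In what follows, energies are given in electronic energy at B3LYP-D3(BJ)/def2-SVP in the gas phase and a barrier is counted from the complex of the two partners, unless something else is named. For the bonds, by bond order is meant the Wiberg bond order in the IAO basis.

Where does the transition state lie? 25% of the stretch of the path in which the bonds change lies before the transition state. The three forming and breaking bonds have made 24% of their change in bond order at the transition state, on average: by that measure (under 40% early, over 60% late) it is early; where it lies on the way, in per cent of the stretch, is another measure.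

How high is the barrier? The path shows a barrier that comes to 6.3 kcal/mol in electronic energy above the complex of the two partners at B3LYP-D3(BJ)/def2-SVP in the gas phase, beside a barrier that comes to 6.7 kcal/mol in electronic energy above the complex of the two partners at ωB97M-V/def2-TZVP//B3LYP-D3(BJ)/def2-SVP in the gas phase.

The atoms to look at now are S1, with its contacts to C5 and H1, and O8: 25% of the way along the stretch of the path in which the bonds change, the electronic energy at B3LYP-D3(BJ)/def2-SVP in the gas phase lies 6.3 kcal/mol above the complex of the two partners; C5-S1 measures 2.70 Å (bond order 0.23), O8-H1 measures 1.48 Å (0.26), S1-H1 measures 1.49 Å (0.70).

Do O8-H1 and S1-H1 change together, or one after the other? Along the path O8-H1 and S1-H1 change together. At the transition state, O8-H1 and S1-H1 are about equally far along. In terms of the stretch, O8-H1 is half changed at 31% of the stretch of the path in which the bonds change, and S1-H1 is half changed at 32% of that stretch.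

And where does the new bond at C5 stand? C5-S1 is half changed at 37% of that stretch. Along the path the bonds change in one stage.

Again C5-S1, O8-H1 and S1-H1 are the bonds to read: 100% of the way along the stretch of the path in which the bonds change, the electronic energy at B3LYP-D3(BJ)/def2-SVP in the gas phase lies 24.1 kcal/mol below the complex of the two partners; C5-S1 measures 1.99 Å (bond order 0.88), O8-H1 measures 0.99 Å (0.79), S1-H1 measures 2.30 Å (0.07).

From the point at 100% of that stretch the energy has 4.1 kcal/mol yet to fall to the minimum at the product end of the path. The calculation finds a -28.2 kcal/mol reaction energy in electronic energy between the minima at the two ends of the path at B3LYP-D3(BJ)/def2-SVP in the gas phase.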